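Look at the reaction as drawn, and at what sits on the labelled atoms: `O=[N+]([O-])c1ccc([C:3]#[N+:4][CH2-:1])cc1.C[N:6]=[CH2:5]>>C[N:6]1[CH2:1][N:4]=[C:3](c2ccc([N+](=O)[O-])cc2)[CH2:5]1`. As drawn, from left to right, this step is a 1,3-dipolar cycloaddition of a nitrile ylide to an imine. What do you have on the left? One molecule is a chain of three heavy atoms: C1, N4 and C3. C1 is a methylene end with two hydrogens and a formal negative charge. N4, in the middle, has a formal positive charge, a single bond to C1 and a triple bond to C3. C3 bears a phenyl ring, and that ring has a nitro group para to C3. The other molecule is small: C5 is a methylene carbon with a double bond to N6, and N6 carries a methyl group. What has to change? You join the two ends of the chain to the two ends of that double bond. C3-C5 forms, linking the carbon that bears the aryl group to the methylene carbon of the small molecule. C1-N6 forms in the same step, linking the charged methylene end to the nitrogen that carries the methyl group. C5-N6 drops to a single bond. And what is new in the product? You now have a five-membered ring of C1, N4, C3, C5 and N6, with a double bond between C3 and N4 and no formal charge on C1 or N4. In this class two molecules meet at the saddle point; its barriers here are measured from the separated molecules, at B3LYP-D3(BJ)/def2-SVP, on that level's own geometries and harmonic frequencies, each gas ideal at 1 atm, 298.15 K. To the electronic barrier are added the changes in zero-point energy and thermal enthalpy and the entropy term, which is minus the temperature times the change in entropy. The electronic barrier of this step, 3.0 kcal/mol, becomes 16.3 kcal/mol in free energy: the correction amounts to +13.3 kcal/mol. The entropy term alone comes to +12.3 kcal/mol: at the saddle point two molecules move as one unit, and free motion has turned into vibration. The class is counted over 30 steps: their median correction is +13.4 kcal/mol, and four in five of them fall between +12.9 kcal/mol and +14.8 kcal/mol; the step told here lies inside that range. On a further step of the class add 13.4 kcal/mol to the electronic barrier and keep a margin of 1.4 kcal/mol: that held in at least four of five counted steps. Checked on this step itself: 16.4 kcal/mol from the rule, 16.3 kcal/mol from the calculation, a distance of 0.1 kcal/mol, inside the margin.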